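`C/[N+:2]([O-:9])=[CH:7]/c1ccccc1Cl.C[C:1]#[C:5]CC#N`

Two bonds have to be made here, C7-C5 and O9-C1, and you read them off the reaction as drawn: `C/[N+:2]([O-:9])=[CH:7]/c1ccccc1Cl.C[C:1]#[C:5]CC#N>>C[N:2]1[O:9][C:1](C)=[C:5](CC#N)[C@@H:7]1c1ccccc1Cl`. As drawn, from left to right, this step is a 1,3-dipolar cycloaddition of a nitrone to an alkyne. What has to give way? C7-N2, a double bond in the reactant, drops to a single bond in the ring. C5-C1, the triple bond, is a double bond in the ring as drawn. Now look at who carries what: C7 bears the chlorophenyl ring, N2 and C1 each bear a methyl group, and C5 bears the cyanomethyl group. The ring of the product holds N2, O9, C1, C5 and C7. At the saddle point the reacting atoms form a ring of five atoms.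

Where was that saddle point found? The saddle point and the minima on both sides were optimised at B3LYP-D3(BJ)/def2-SVP, and each other level you meet here is a single point on those structures. What follows is electronic energy at B3LYP-D3(BJ)/def2-SVP in the gas phase, with each barrier counted from the separated molecules, wherever nothing else is named. So here are your open questions. How far does the barrier shift when only the basis set changes? How far when the functional changes? And what happens when both change at once?

Keep the basis set for the opening move: going from B3LYP-D3(BJ)/def2-SVP to B3LYP/def2-SVP//B3LYP-D3(BJ)/def2-SVP, in electronic energy in the gas phase, raises the barrier, counted from the separated molecules, by 12.0 kcal/mol. Now change the basis set alone: going from B3LYP-D3(BJ)/def2-SVP to B3LYP-D3(BJ)/6-31G(d)//B3LYP-D3(BJ)/def2-SVP, in electronic energy in the gas phase, moves the barrier, counted from the separated molecules, by 0.1 kcal/mol: the two values count as about the same. Next comes a change of functional on the original basis set: going from B3LYP-D3(BJ)/def2-SVP to PBE0-D3(BJ)/def2-SVP//B3LYP-D3(BJ)/def2-SVP, in electronic energy in the gas phase, moves the barrier, counted from the separated molecules, by 0.8 kcal/mol: the two values count as about the same. Keep that functional and swap the basis set: going from B3LYP-D3(BJ)/def2-SVP to PBE0-D3(BJ)/def2-TZVP//B3LYP-D3(BJ)/def2-SVP, in electronic energy in the gas phase, raises the barrier, counted from the separated molecules, by 4.2 kcal/mol. The final level differs in both functional and basis set: going from B3LYP-D3(BJ)/def2-SVP to ωB97X-D/6-311+G(d,p)//B3LYP-D3(BJ)/def2-SVP, in electronic energy in the gas phase, raises the barrier, counted from the separated molecules, by 5.9 kcal/mol.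

What, then, are the barriers themselves? Keeping the structures of the saddle point and of the minima on both sides as B3LYP-D3(BJ)/def2-SVP gave them, the barrier in electronic energy above the separated molecules in the gas phase is 7.9 kcal/mol at B3LYP-D3(BJ)/def2-SVP, 19.9 kcal/mol at B3LYP/def2-SVP, 7.8 kcal/mol at B3LYP-D3(BJ)/6-31G(d), 7.1 kcal/mol at PBE0-D3(BJ)/def2-SVP, 12.1 kcal/mol at PBE0-D3(BJ)/def2-TZVP and 13.8 kcal/mol at ωB97X-D/6-311+G(d,p).

Now turn to the product side. What does each level give for the whole step, from the separated reactants to the ring? The reference value is a -48.1 kcal/mol reaction energy at B3LYP-D3(BJ)/def2-SVP in the gas phase, in electronic energy, between the separate, relaxed molecules of the two sides. With the basis set kept, you get a -37.2 kcal/mol reaction energy at B3LYP/def2-SVP//B3LYP-D3(BJ)/def2-SVP in the gas phase, in electronic energy, between the separate, relaxed molecules of the two sides. The swap of basis set alone brings a -49.4 kcal/mol reaction energy at B3LYP-D3(BJ)/6-31G(d)//B3LYP-D3(BJ)/def2-SVP in the gas phase, in electronic energy, between the separate, relaxed molecules of the two sides. The change of functional on the original basis set brings a -55.1 kcal/mol reaction energy at PBE0-D3(BJ)/def2-SVP//B3LYP-D3(BJ)/def2-SVP in the gas phase, in electronic energy, between the separate, relaxed molecules of the two sides. That functional with its other basis set gives a -49.7 kcal/mol reaction energy at PBE0-D3(BJ)/def2-TZVP//B3LYP-D3(BJ)/def2-SVP in the gas phase, in electronic energy, between the separate, relaxed molecules of the two sides. The final level has a -49.5 kcal/mol reaction energy at ωB97X-D/6-311+G(d,p)//B3LYP-D3(BJ)/def2-SVP in the gas phase, in electronic energy, between the separate, relaxed molecules of the two sides.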